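Question: which bonds change in the step `O=[C:8]([C:7]1=[N:3]N1)[CH2:4][OH:6]>>[O:6]=[CH2:4].O=[C:8]=[C:7]1N[NH:3]1`, and where does its barrier stand among the steps of its class?

Answer: C4 is a methylene carbon that bears the hydroxyl group O6-H6 and is joined to C8, the carbon of a ketone. On its other side C8 holds C7, a carbon of a three-membered ring. That ring consists of C7, N3 and a second nitrogen that bears a hydrogen, and its double bond is C7-N3. Neither C7 nor N3 bears a hydrogen in the reactant, which is a single neutral molecule. A class means here the same pattern of bonds that form, break or change their order, between the same elements; its members are steps of two public data sets, computed anew.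

The hydrogen H6 passes from O6 to N3: O6-H6 breaks and N3-H6 forms. C4-C8 breaks as well, and this separates the methylene carbon from the ketone carbon. C4-O6 rises to a double bond, C7-C8 rises to a double bond, and C7-N3 drops to a single bond. The second nitrogen keeps its hydrogen and stands outside the bonds that change, and the ketone oxygen stays on C8. At the saddle point the reacting atoms form a ring of six atoms, which runs H6, O6, C4, C8, C7, N3 and back to H6.

One product is formaldehyde, `[CH2:4]=[O:6]`, in which C4 keeps its two hydrogens. The other is the ketene `O=[C:8]=[C:7]1N[NH:3]1`: C8 now carries its oxygen and C7 by two double bonds, C7 stands in a saturated three-membered ring, and N3 bears the former H6.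

Geometries from B3LYP-D3(BJ)/def2-SVP; on them electronic energies in the gas phase, barriers from the minimum at the reactant end of the path. +1.4 kcal/mol: by so much this step's barrier moves from M06-2X/def2-TZVP, 40.0 kcal/mol, to ωB97M-V/def2-TZVP, 41.4 kcal/mol. The class's own record, 31 steps computed alike: a median move of +0.5 kcal/mol, eight of ten from -0.1 kcal/mol to +1.4 kcal/mol: this step lies at the upper edge of that span. Between M06-2X/def2-TZVP and ωB97M-V/def2-TZVP the class's median move is small, +0.5 kcal/mol: on a next step of this class computed alike it is the allowance that counts: 0.9 kcal/mol around the barrier at M06-2X/def2-TZVP with the median added, as in eight of ten or more of these steps. For this step the sum is 40.5 kcal/mol and the barrier at ωB97M-V/def2-TZVP 41.4 kcal/mol: 0.9 kcal/mol apart, within the allowance; with nothing added the two barriers lie 1.4 kcal/mol apart; this step is one of the 31 steps counted.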